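`C/[N:6]=[CH:2]/[CH:8]=[C:7](/c1cccc(F)c1)[O:4][C:5](C)=O`

N6-C5 has to form, and O4-C5 has to break. The reaction as drawn is `C/[N:6]=[CH:2]/[CH:8]=[C:7](/c1cccc(F)c1)[O:4][C:5](C)=O>>C[N:6](/[CH:2]=[CH:8]\[C:7](c1cccc(F)c1)=[O:4])[C:5](C)=O`.

The step drawn here, read from left to right, is a 1,5-shift of an acyl group from oxygen to nitrogen.

The reactant is one neutral molecule, built on a five-atom chain that runs N6, C2, C8, C7, O4. Start at the nitrogen: N6 carries a methyl group and has a double bond to C2. C2 bears one hydrogen and is singly bonded to C8. C8 also bears one hydrogen and has a double bond to C7. C7 carries the aryl ring, a benzene ring with a fluorine meta to the point of attachment, and it is singly bonded to O4. O4 is an ester oxygen, and its second bond goes to C5, the carbonyl carbon of the acetyl group. C5 also holds its own doubly bonded oxygen and a methyl group, and these stay as they are. As drawn, C2 and O4 stand on the same side of the C8-C7 double bond. In the reactant, N6 and C5 are linked only through the chain.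

N6-C5 forms and O4-C5 breaks. C2-C8 rises to a double bond, and C7-O4 rises to a double bond. N6-C2 drops to a single bond, and C8-C7 drops to a single bond.

In the product, N6 is an amide nitrogen bearing the methyl group, the acetyl group and C2. O4 is a ketone oxygen on C7, which keeps the aryl ring. N6 and C7 stand on the same side of the new C2-C8 double bond, and C2 and C8 each keep their hydrogen.

In this class one molecule passes through the saddle point; level, geometries and harmonic frequencies: B3LYP-D3(BJ)/def2-SVP; an ideal gas, 298.15 K, 1 atm; barriers count from the reactant at its lowest located minimum. From electronic to Gibbs free energy a barrier adds three changes: zero-point energy, thermal enthalpy, and entropy times minus the temperature. In electronic energy 7.5 kcal/mol, in free energy 10.0 kcal/mol: this reaction's correction comes to +2.5 kcal/mol. The entropy term alone comes to +3.2 kcal/mol: a single molecule keeps its translation and nearly all its rotation on the way to the saddle point. Four in five of 96 counted reactions of the class show a correction from +1.2 kcal/mol to +2.5 kcal/mol, median +2.0 kcal/mol; here it lies at the upper end of that range. A margin of 0.8 kcal/mol around the electronic barrier plus 2.0 kcal/mol took in at least four in five of these reactions: keep it for a further reaction. Here: 9.5 kcal/mol by the sum, 10.0 kcal/mol by the calculation: 0.5 kcal/mol apart, inside the margin.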